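On seeing `C[N:3](O)[CH:8](C)C.N=[C:7]=[O:5]>>[H]/N=[C:7](/[O:5][CH:8](C)C)[N:3](C)O`, the forecaster pictured N3 adding to C7 and the isopropyl carbon C8 travelling from N3 across to O5 in one concerted event. Partner A is `N=[C:7]=[O:5]`, which bears O5 and C7, and partner B is `C[CH:8](C)[N:3](C)O`, which bears N3 and C8. In partner B, N3 carries a methyl group, a hydroxyl group and C8, the middle carbon of the isopropyl group. In partner A, C7 stands between O5 and a nitrogen that bears hydrogen, doubly bonded to each. In the product `[H]/N=[C:7](/[O:5][CH:8](C)C)[N:3](C)O`, C7 carries N3, O5 and that nitrogen, and C8 sits on O5. Two bonds form, N3-C7 and C8-O5, and one breaks, C8-N3. The reacting atoms form a ring of four atoms at the transition state.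

The forecaster reasoned that such a shift would be costly. The migrating carbon would have to stay bonded to the leaving nitrogen and the incoming oxygen at once, and the forecaster argued that the angle at C8 would be squeezed away from what a proper backside displacement would need. The forecaster concluded that C8 would carry positive charge at the saddle point. The two methyl groups on C8 should help that charge, and the forecaster inferred that both partial bonds could stretch. C8-N3 was expected to end up the longer of the two. The forecaster assumed that the transfer of C8 would be the central event of the step, so the transition state should sit midway, looking neither like the reactants nor like the product.

Now for the climb itself. What follows is electronic energy at B3LYP-D3(BJ)/def2-SVP in the gas phase wherever nothing else is named, with each barrier counted from the separated molecules. The calculation arrives at a barrier of 57.5 kcal/mol in electronic energy above the separated molecules at B3LYP-D3(BJ)/def2-SVP in the gas phase. The blind forecast of 46.0 kcal/mol for the barrier in electronic energy above the separated molecules at B3LYP-D3(BJ)/def2-SVP in the gas phase came out 11.5 kcal/mol too low.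

Each partner pays its own price for reaching the saddle point. Partner A needs 40.4 kcal/mol of electronic energy to distort partner A into its transition-state shape at B3LYP-D3(BJ)/def2-SVP in the gas phase. Partner B needs 75.3 kcal/mol of electronic energy to distort partner B into its transition-state shape at B3LYP-D3(BJ)/def2-SVP in the gas phase. Once both are bent into shape, they meet with an electronic interaction energy of -58.3 kcal/mol between the two distorted partners at the transition state at B3LYP-D3(BJ)/def2-SVP in the gas phase.

Next comes the geometry around the moving carbon. On the nitrogen side the path opens with C8-N3 at 1.48 Å at the reactant end of the path, and the transition state has C8-N3 at 2.35 Å at the transition state. The forecast of 2.10 Å for C8-N3 came out 0.25 Å too short. On the oxygen side the finished bond is C8-O5 at 1.45 Å at the product end of the path, and the transition state has C8-O5 at 2.28 Å at the transition state. The forecast of 2.05 Å for C8-O5 came out 0.23 Å too short. For the other new bond the optimised structure has N3-C7 at 1.50 Å, and the path closes with N3-C7 at 1.41 Å at the product end of the path.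

That leaves the question of where on the path the saddle point stands. Bond orders are Wiberg bond orders in the IAO basis and charges are IAO charges. Electrons have shifted between the two molecules: partner B has given up 0.45 e of charge at the transition state, and partner A has taken up 0.45 e of charge at the transition state. The ring bonds that form and break carry an N3-C7 bond order of 0.85 at the transition state, a C8-O5 bond order of 0.28 and a C8-N3 bond order of 0.27. The link between C7 and O5 shows a C7-O5 bond order of 1.36.

Now the progress of each bond. N3-C7 has made 81% of its change in bond order. C8-N3 has made 73% of its change in bond order, and C8-O5 has made 31% of its change in bond order. On average the three forming and breaking bonds stand at 62% of their change in bond order. The blind forecast that the transition state would be central does not hold: this is a late transition state.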